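The bonds that have to be made in `CC[C:7]#[N+:1][CH2-:8].CCS[CH:5]=[CH2:3]>>CCS[C@@H:5]1[CH2:8][N:1]=[C:7](CC)[CH2:3]1` are C7-C3 and C8-C5, and no bond is lost between any two atoms. As drawn, from left to right, this step is a 1,3-dipolar cycloaddition of a nitrile ylide to an alkene. On the left stands `[CH2-:8][N+:1]#[C:7]CC`, a chain of three reacting atoms: C7, N1 and C8. An ethyl group sits on C7, C7 is triply bonded to N1, N1 carries the formal positive charge, and C8 is a methylene carbon with the formal negative charge. Its partner `[CH2:3]=[CH:5]SCC` is ethyl vinyl sulfide: C5 bears one hydrogen and the sulfur atom with its ethyl group, and C3 is the methylene end of the double bond to C5. The new C7-C3 bond joins the ethyl-bearing carbon of the ylide to that methylene end. The new C8-C5 bond joins the methylene carbon of the ylide to the sulfur-bearing carbon. C3-C5 drops to a single bond. The link between C7 and N1 is triple on the left and double on the right, and the formal charges on N1 and C8 are gone. The product `CCS[C@@H:5]1[CH2:8][N:1]=[C:7](CC)[CH2:3]1` is a cyclic imine with a five-membered ring of C5, C8, N1, C7 and C3. C5 is a stereocentre, drawn with one configuration. By reaction energy is meant the difference between the separate, relaxed molecules of the two sides; the comparison is of electronic energies in the gas phase; only the level of the energy changes: the geometries are those of B3LYP-D3(BJ)/def2-SVP. From B3LYP-D3(BJ)/def2-SVP to B3LYP-D3(BJ)/def2-TZVP this step's reaction energy goes from -71.4 kcal/mol to -65.8 kcal/mol; that is a shift of +5.6 kcal/mol. In this class, with 262 steps counted, the shift has its median at +4.9 kcal/mol; +4.1 kcal/mol to +5.8 kcal/mol holds eight of ten; this step, one of those counted, lies inside that span. For a further step of this class, the reaction energy at B3LYP-D3(BJ)/def2-TZVP is estimated as the one at B3LYP-D3(BJ)/def2-SVP plus 4.9 kcal/mol, usually to within 0.9 kcal/mol (how far the span above reaches from its median); what the margin covers is the shift's spread among the counted steps, not the error of either level. This step by the rule: -71.4 kcal/mol plus 4.9 kcal/mol comes to -66.5 kcal/mol; at B3LYP-D3(BJ)/def2-TZVP the calculation gives -65.8 kcal/mol; 0.7 kcal/mol apart, inside the margin.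

How often such an estimate holds was counted on some computed cases of the class; for further cases it may hold less often.

On the same geometries the more reliable ωB97M-V/def2-TZVP gives this step a reaction energy of -77.1 kcal/mol.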